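What does the saddle point of this step look like, and how high does it stand?

I begin with the drawing: `N(c1ccc(Sc2ccc(Cl)cc2)cc1)(C)C([CH2:5][Cl:1])=O.C[S-:4]>>c1(Sc2ccc(N(C)C(=O)[CH2:5][S:4]C)cc2)ccc(Cl)cc1.[Cl-:1]`.

The drawing shows a displacement of chloride from a chloroacetamide by a thiolate.

Now I read off the bonds. C5-S4 forms. C5-Cl1 breaks. Two bonds change, and I look at nothing else as a reacting bond.

Next, the neighbours. C5 is a methylene carbon. It carries Cl1 and two hydrogens, and its fourth bond goes to the carbonyl carbon of the amide. The amide nitrogen bears a methyl group and a benzene ring. Para to that nitrogen, the ring carries a sulfur that links to a second ring, and the second ring bears its own chlorine. That sulfur and that chlorine have no labels. Neither takes part in a changing bond.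

S4 is the sulfur of the methanethiolate. It has one methyl carbon as its neighbour and carries the formal negative charge. In the product, S4 is bonded to C5 and keeps its methyl group, and Cl1 stands alone as chloride.

I fix the two reference lengths. The substrate has a C5-Cl1 length of 1.82 Å at the path's reactant end. The product has a C5-S4 length of 1.81 Å at the path's product end.

What are these two distances at the saddle point? The optimised structure has lengths of 2.51 Å for C5-S4 and 2.17 Å for C5-Cl1 at the saddle.

I need one convention now: bond orders (Wiberg) and charges are from GFN2-xTB.

What bond orders go with those lengths? I find a C5-S4 bond order of 0.34 in the transition state and a C5-Cl1 bond order of 0.51.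

Which partner gives electrons? The methanethiolate has given up charge at the transition state; the substrate has taken up charge at the saddle point.

That leaves the height. Energies are gas-phase free energy (1 atm, 298 K, low modes treated after Grimme), counted from the two partners' complex, if nothing else is said.

The source of both geometries and energies is OrbMol v2 (a neural network potential).

How high is the saddle point, then? The computation finds a 5.3 kcal/mol barrier. A single starting conformer stands behind the barrier. The potential was built to copy ωB97M-V/def2-TZVPD.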